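Bonds to settle, by label, in `CC(=O)c1ccc([C:5]#[N+:6][CH2-:8])cc1.COC(=O)[C:7]#[N:3]>>COC(=O)[C:7]1=[N:3][CH2:8][N:6]=[C:5]1c1ccc(C(C)=O)cc1`: C5-C7 and C8-N3 are new on the product side, and no pair of atoms bonded on the left stands apart on the right. The step drawn here, read from left to right, is a 1,3-dipolar cycloaddition of a nitrile ylide to a cyano group.

One molecule on the left is the nitrile ylide, with C5, N6 and C8 as its three-atom chain. C5 is triple-bonded to N6, N6 carries the formal plus charge, and N6 is singly bonded to C8, a methylene end with the formal minus charge. C5 also carries a benzene ring, and para to C5 on that ring sits an acetyl group. The other molecule on the left is methyl cyanoformate, the cyano partner. Its C7 is triple-bonded to N3, and the remaining substituent on C7 is the methyl ester group, joined through its carbonyl carbon. N3 is terminal, with nothing else on it.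

The right side is one neutral molecule, built on a five-membered ring of C5, C7, N3, C8 and N6. C5-C7 joins the aryl-bearing carbon of the ylide to the ester-bearing carbon of the partner. C8-N3 joins the methylene end to the cyano nitrogen. C7-N3, triple on the left, is a double bond in the ring. C5 and N6 are doubly bonded in the ring, where the left side has them triple-bonded. C8 bears two hydrogens and lies between the two ring nitrogens, singly bonded to each. The formal charges of the ylide are absent on the right.

The comparison is of electronic energies in the gas phase; a reaction energy is the difference between the separate, relaxed molecules of the two sides; both levels are run on one set of geometries, from B3LYP-D3(BJ)/def2-SVP. This step's reaction energy is -58.7 kcal/mol at B3LYP/def2-SVP and -65.5 kcal/mol at B3LYP-D3(BJ)/def2-SVP: a shift of -6.8 kcal/mol. For this class (54 counted steps), the shift has its median at -6.7 kcal/mol; -8.5 kcal/mol to -5.1 kcal/mol holds eight of ten; among those counted, this step lies inside that span. Given a further step of the class, the class's rule gives that step's reaction energy at B3LYP-D3(BJ)/def2-SVP as the one at B3LYP/def2-SVP less 6.7 kcal/mol; 1.8 kcal/mol is the margin, that span's farthest reach from its median; that margin is on the change of level alone. Applied to this step, the rule turns -58.7 kcal/mol into -65.4 kcal/mol (less 6.7 kcal/mol); at B3LYP-D3(BJ)/def2-SVP the calculation gives -65.5 kcal/mol; the difference, 0.1 kcal/mol, is inside the margin; taken over unchanged, the value at B3LYP/def2-SVP would lie 6.8 kcal/mol from the one at B3LYP-D3(BJ)/def2-SVP.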